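Which groups sit at the reacting atoms in `N#CC[N:8]=[N+:6]=[N-:5].CO[C:9]#[CH:1]>>CO[c:9]1[n:8](CC#N)[n:6][n:5][cH:1]1`?

Two molecules stand on the left. The azide `N#CC[N:8]=[N+:6]=[N-:5]` is a chain of three nitrogens, N8, N6 and N5, and N8 carries a methylene group that bears the cyano group. The alkyne `[CH:1]#[C:9]OC` has a methoxy group on C9 and a hydrogen on C1. The drawing puts a positive formal charge on N6 and a negative one on N5.

The step drawn here, read from left to right, is a 1,3-dipolar cycloaddition of an azide to an alkyne.

What stands on the right? One molecule, the triazole `CO[c:9]1[cH:1][n:5][n:6][n:8]1CC#N`, with a ring of five atoms, three of them nitrogen and two carbon. Its drawing shows no formal charge. Read round the ring, the atoms run N8, N6, N5, C1, C9.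

Which bonds are new? Two bonds form. N8-C9 joins the substituted end of the azide to the methoxy-bearing carbon, and N5-C1 joins the terminal nitrogen to the carbon that bears the hydrogen. The new bond N8-C9 places the methoxy group and the methylene group on adjacent ring atoms.

Which bonds are gone? No bond breaks: every pair of atoms joined on the left is still joined on the right.

What becomes of the multiple bonds? N8-N6 and N6-N5 are drawn double in the azide, and C9-C1 is drawn triple in the alkyne; on the right each is a bond of the ring.

A single level serves throughout, B3LYP-D3(BJ)/def2-SVP in the gas phase, for geometries and harmonic frequencies too; throughout this class two molecules become one; the two reaction energies told here are taken between the separate, relaxed molecules of the two sides, as the product side's energy less the reactant side's; free energies are for ideal gases at 298.15 K, each species at 1 atm. The electronic reaction energy of this step, -81.1 kcal/mol, becomes -62.8 kcal/mol in free energy: the correction amounts to +18.3 kcal/mol. The entropy term alone comes to +14.6 kcal/mol: the product is one molecule where two moved and turned freely, and that motion is now vibration; the remaining +3.7 kcal/mol of the correction comes from zero-point energy and thermal enthalpy. Over 22,021 computed steps of every class in which two molecules become one (up to 28 non-hydrogen atoms), the median correction is +18.1 kcal/mol, four in five from +16.1 kcal/mol to +19.7 kcal/mol; where no class is known, add 18.1 kcal/mol to the electronic reaction energy and keep a margin of 2.0 kcal/mol. The margin is too narrow for some kinds of joining, though, whose correction is only about 15 kcal/mol. Among 427 counted steps of this class the median correction is +18.3 kcal/mol; +16.9 kcal/mol to +19.8 kcal/mol holds four in five; the step told here stands inside that range. The class's rule gives a further step's reaction energy in free energy as its electronic reaction energy plus 18.3 kcal/mol, give or take 1.5 kcal/mol, that range's farthest reach from its median; both margins are on the correction between the two kinds of energy, neither on the level's own error. The coarser rule, worked on this step, gives -63.0 kcal/mol where the calculation has -62.8 kcal/mol: 0.2 kcal/mol apart, inside the coarser rule's margin of 2.0 kcal/mol. The class's rule on this step: -81.1 kcal/mol plus 18.3 kcal/mol gives -62.8 kcal/mol, which is the computed value to the tenth; the nearer estimate is the class's.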